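Start with what the drawing alone can tell: `c1ccc([CH:9]=[N+:3]=[N-:5])cc1.CS[C:6]#[C:8]C>>CS[C:6]1=[C:8](C)[C@H:9](c2ccccc2)[N:3]=[N:5]1`. On the left stands a diazo group whose carbon, C9, carries a phenyl group and one hydrogen; C9 is bonded to N3, and N3 to the end atom N5. In the second molecule C6 and C8 share a triple bond, with a methylthio group on C6 and a methyl group on C8. What has to happen to turn these two molecules into the right-hand side? C9-C8 forms and N5-C6 forms, and C9-N3 drops to a single bond. The product as drawn is a five-membered ring of C6, C8, C9, N3 and N5, with a double bond between C6 and C8 and another between N3 and N5.

As drawn, from left to right, this step is a 1,3-dipolar cycloaddition of a diazo compound to an alkyne.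

A sceptic asks next where any number for this step comes from. The saddle point and the minima on both sides were optimised at B3LYP-D3(BJ)/def2-SVP, and every other level named here is a single point on those geometries. At that saddle point the reacting atoms form a ring of five atoms. Two questions stay open. How high is the barrier, and what energy separates the two sides? And how far does each number depend on the level that delivers it?

Unless something else is named, barriers are counted from the separated molecules and given in electronic energy, in the gas phase, at B3LYP-D3(BJ)/def2-SVP. For the saddle point of this step the calculation gives a barrier of 12.5 kcal/mol at B3LYP-D3(BJ)/def2-SVP in the gas phase, in electronic energy, above the separated molecules. For the step as a whole it yields a reaction energy of -49.5 kcal/mol at B3LYP-D3(BJ)/def2-SVP in the gas phase, in electronic energy, between the separate, relaxed molecules of the two sides.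

One level settles nothing for a sceptic, so the basis set comes under test. What does B3LYP-D3(BJ)/6-31G(d) say of the same saddle point? There the step has a barrier of 10.5 kcal/mol at B3LYP-D3(BJ)/6-31G(d)//B3LYP-D3(BJ)/def2-SVP in the gas phase, in electronic energy, above the separated molecules. With B3LYP-D3(BJ)/def2-SVP as the reference, B3LYP-D3(BJ)/6-31G(d)//B3LYP-D3(BJ)/def2-SVP gives a barrier, counted from the separated molecules, that is 2.0 kcal/mol lower, in electronic energy in the gas phase. For the two sides, this single point brings a reaction energy of -53.8 kcal/mol at B3LYP-D3(BJ)/6-31G(d)//B3LYP-D3(BJ)/def2-SVP in the gas phase, in electronic energy, between the separate, relaxed molecules of the two sides.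

The next basis set to try is the one in B3LYP-D3(BJ)/def2-TZVP: what does it deliver? The answer for the saddle point is a barrier of 14.6 kcal/mol at B3LYP-D3(BJ)/def2-TZVP//B3LYP-D3(BJ)/def2-SVP in the gas phase, in electronic energy, above the separated molecules. With B3LYP-D3(BJ)/def2-SVP as the reference, B3LYP-D3(BJ)/def2-TZVP//B3LYP-D3(BJ)/def2-SVP gives a barrier, counted from the separated molecules, that is 2.1 kcal/mol higher, in electronic energy in the gas phase. Across the step the same single point puts a reaction energy of -44.2 kcal/mol at B3LYP-D3(BJ)/def2-TZVP//B3LYP-D3(BJ)/def2-SVP in the gas phase, in electronic energy, between the separate, relaxed molecules of the two sides.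

The last question changes the functional and keeps that basis set: what of PBE0-D3(BJ)/def2-TZVP? The saddle point now stands at a barrier of 13.7 kcal/mol at PBE0-D3(BJ)/def2-TZVP//B3LYP-D3(BJ)/def2-SVP in the gas phase, in electronic energy, above the separated molecules. With B3LYP-D3(BJ)/def2-SVP as the reference, PBE0-D3(BJ)/def2-TZVP//B3LYP-D3(BJ)/def2-SVP gives a barrier, counted from the separated molecules, that is 1.2 kcal/mol higher, in electronic energy in the gas phase. For the two sides of the step, the final entry is a reaction energy of -54.0 kcal/mol at PBE0-D3(BJ)/def2-TZVP//B3LYP-D3(BJ)/def2-SVP in the gas phase, in electronic energy, between the separate, relaxed molecules of the two sides.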